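Every bond stays in place through this step, and the two ends are drawn alike. That is the ground under your question: how much does it cost to swing the phenyl ring past the fused core? Here is the molecule: `[c:2]12[n:5](-[c:4]3[c:8]([C:9](F)([F:7])F)ccc[cH:6]3)[c:10](=[O:3])n(c(c1[nH]c[n:11]2)=O)Cc1ccccc1`. The moving part is N5-C4, the bond that joins a nitrogen of the fused core to a carbon of the phenyl ring. What happens here is the passage of two linked aromatic rings through one plane. Around N5-C4, C2 belongs to a fused ring, C10 bears a carbonyl oxygen, C8 bears a trifluoromethyl group and C6 bears a hydrogen. Going through the plane brings C2 past C6 and C10 past C8. The source of energies and geometries is OrbMol v2, a neural network potential.

Holding only the drawing and the motion, the forecaster took the fused core to be rigid and judged that relief in the flat form had to come from distortion around N5-C4. On the C2 side, the forecaster pictured the hydrogen on C6 slipping past N11 almost free of strain, perhaps even drawn weakly toward that nitrogen's lone pair, with the fused ring holding N11 back. The cost was therefore laid almost entirely on the trifluoromethyl group meeting the carbonyl oxygen O3, a severe contact made worse by electrostatic repulsion between fluorine and oxygen. The forecaster allowed the molecule to soften this by bending N5-C4 in plane, splaying the group on C8, rotating that group to straddle O3 and puckering the ring a little. Little conjugation seemed to be won back in the flat form, as the lone pair on N5 was already shared with the carbonyl and the core ring, and the forecaster settled on a high barrier. For the starting form, the same crowding pointed to almost perpendicular rings, with a small tilt because the two sides of each ring were unequal.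

Now for the calculation, beginning with the geometry. The angle between the two ring planes is about 75° in the form it leaves, 16° at the transition state and about 75° in the form it reaches. The forecast of 82° for the twist at the start was about 7° too wide. The torsion C2-N5-C4-C8 measures 165° in the transition state. N5-C4 runs from 1.43 Å through 1.44 Å at the saddle to 1.43 Å, and the angle C2-N5-C4 stays at 121° throughout. Next, look at what meets what as the rings pass. Where C2 passes C6, N11···H6 closes to 2.21 Å at the saddle point. On the edge where C10 faces C8, the closest contact at the transition state is O3···F7 at 2.47 Å. C8-C9 turns as well on the way, and at the transition state the torsion angle C4-C8-C9-F7 comes to 44°. That brings us back to your question. Barriers count from the starting minimum, as gas-phase electronic energy. The passage costs a barrier of 28.0 kcal/mol. The barrier rests on one initial conformer. The guess for the barrier, 27.0 kcal/mol, turned out 1.0 kcal/mol too low. The potential was trained to match ωB97M-V/def2-TZVPD. End minus start comes to 0.5 kcal/mol, and the two count as level. Only this passage was computed, not the one that brings C2 past C8.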